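I write the reaction down before anything else: `Fc1ccccc1-c1cccc[n:4]1.[CH2:7]1[O:5][O:2]1>>Fc1ccccc1-c1cccc[n+:4]1[O-:5].[CH2:7]=[O:2]`.

The forecaster reasoned that the lone pair on N4 would be the nucleophile here. It reasoned that this lone pair would aim at O5 along the weak oxygen-oxygen bond. Electron density should then flow into the antibonding orbital of O5-O2. The forecaster concluded that O5-O2 would be the bond cleaving at the transition state. O5-C7 should lengthen only slightly at that point. The forecaster argued that O5 would come off C7 during the descent toward products, with the second carbon-oxygen bond of formaldehyde taking shape. A strongly exothermic step should lie ahead, since a weak peroxide bond would be traded for a strong carbonyl double bond and a stabilized nitrogen oxide. The forecaster reasoned that this release of energy would place the transition state early. O5-O2 should be stretched at that point and still partly intact. O5-C7 should stay close to its ring value. The forecaster judged that the fluorine would slightly reduce the nucleophilicity of the lone pair through the biaryl link. It reasoned that this would raise the barrier a little. The forecaster assumed that a pyridine nitrogen would stay a good nucleophile toward a peroxide. The parent dioxirane should be a very reactive oxidant.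

As drawn, from left to right, this step is an oxidation of a pyridine at nitrogen to its N-oxide by a dioxirane.

Partner A is `Fc1ccccc1-c1cccc[n:4]1`, which bears N4, and partner B is `[CH2:7]1[O:5][O:2]1`, which bears O2, O5 and C7.

Now I read the drawing myself. N4 stands in a six-membered ring. The fluorophenyl ring is bonded to the carbon next to N4. O5, O2 and C7 form a three-membered ring. I list the changes one at a time. N4-O5 forms. O5-O2 breaks. O5-C7 breaks. O2 and C7 stay bonded and leave as formaldehyde. O2-C7 rises to a double bond. That is my map of the step, and I commit to it.

Before I touch an energy, I fix the terms: the level is ωB97M-V/def2-TZVP//B3LYP-D3(BJ)/def2-SVP in the gas phase, the energies are given in electronic energy and a barrier is counted from the separated molecules, unless something else is named.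

I start with the orbitals of the two partners. The gap from the HOMO of partner A to the LUMO of partner B at B3LYP-D3(BJ)/def2-SVP, 5.7 eV, is smaller than the gap from the HOMO of partner B to the LUMO of partner A at B3LYP-D3(BJ)/def2-SVP, 6.1 eV.

Next comes the balance of the whole step. Between its two sides the calculation gives a -25.7 kcal/mol reaction energy between the separate, relaxed molecules of the two sides, in electronic energy at ωB97M-V/def2-TZVP//B3LYP-D3(BJ)/def2-SVP in the gas phase.

Now the height of the pass. The climb comes out as a 19.5 kcal/mol barrier above the separated molecules, in electronic energy at ωB97M-V/def2-TZVP//B3LYP-D3(BJ)/def2-SVP in the gas phase.

The blind forecast of 12.0 kcal/mol for the barrier in electronic energy above the separated molecules at ωB97M-V/def2-TZVP//B3LYP-D3(BJ)/def2-SVP in the gas phase came out 7.5 kcal/mol too low.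

I move on to the geometry and take the peroxide bond. The ring begins with an O5-O2 distance of 1.50 Å at the reactant end of the path. The optimised saddle point has an O5-O2 distance of 1.96 Å at the transition state.

The forecast of 1.85 Å for O5-O2 came out 0.11 Å too short, which counts as a hit.

Now the other ring bond at O5. I start from an O5-C7 distance of 1.38 Å at the reactant end of the path. At the saddle point I find an O5-C7 distance of 1.47 Å at the transition state.

The forecast of 1.43 Å for O5-C7 came out 0.04 Å too short, which counts as a hit.

The new bond remains. For it I note an N4-O5 distance of 1.76 Å, and then an N4-O5 distance of 1.27 Å at the product end of the path.

Distances alone do not tell me how far each bond has come, so I need a second measure. The charges are IAO charges and the bond orders are of Wiberg's kind, in the IAO basis, at B3LYP-D3(BJ)/def2-SVP.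

I take the two ring bonds at O5 as a pair. The bond order of O5-C7 at the transition state, 0.81, is larger than that of O5-O2, 0.42.

The new bond shows a bond order of 0.54 for N4-O5 at the transition state. The bond that stays in formaldehyde shows a bond order of 1.21 for O2-C7.

What about the charge? Partner A has given up 0.50 e of charge at the transition state, and partner B has taken up 0.50 e of charge at the transition state.

I check that on single atoms. On the nitrogen I set a charge of -0.29 e on N4 at the reactant end of the path beside a charge of -0.01 e on N4 at the transition state. On the oxygen that leaves with carbon I set a charge of -0.24 e on O2 at the reactant end of the path beside a charge of -0.50 e on O2 at the transition state.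

Now the progress of each bond, one by one. N4-O5 stands at 42% of its change in bond order. O5-O2 stands at 57% of its change in bond order. O5-C7 stands at 16% of its change in bond order.

I rank the two ring bonds next. O5-O2 is further along than O5-C7 at the transition state, and along the path O5-O2 changes before O5-C7.

One number remains for the three bonds as a set. On average the three forming and breaking bonds stand at 38% of their change in bond order at the transition state.

Where, then, does the saddle point stand on the path? The blind forecast that the transition state would be early holds: this is an early transition state.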